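Which groups sit at the reacting atoms of `CC[C:2](=[CH2:7])[CH2:1][O:5][C:4](C)=[S:9]>>CC[C:2]([CH2:7][S:9][C:4](C)=[O:5])=[CH2:1]`? An ethyl group sits on C2 and a methyl group on C4, while C1 and C7 are methylene ends, each with two hydrogens.

The step drawn here, read from left to right, is a [3,3] rearrangement of an O-allylic thiono compound to the S-allylic thiolo compound, drawn as one step.

What is each molecule? The reactant `[CH2:7]=[C:2](CC)[CH2:1][O:5][C:4](C)=[S:9]` is a thionoester, with its allylic carbon C1 on O5; the product `[CH2:1]=[C:2](CC)[CH2:7][S:9][C:4](C)=[O:5]` is a thioester, with its allylic carbon C7 on S9.

Which bonds change between these atoms? The S9-C7 bond forms and the O5-C1 bond breaks. C4-O5 rises to a double bond and S9-C4 drops to a single bond. C1-C2 rises to a double bond and C2-C7 drops to a single bond. At the saddle point the reacting atoms form a ring of six atoms, a chair.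

The geometries are those optimised in the gas phase, and a solvent model enters by single-point energies on them; all barriers rest on electronic energies from B3LYP-D3(BJ)/def2-SVP; as its zero a barrier has the reactant at its lowest located minimum. From the gas phase to a conductor-like polarizable continuum model of acetonitrile this step's barrier goes from 29.4 kcal/mol to 27.4 kcal/mol, and the shift is -2.0 kcal/mol. With 367 steps of this class counted, eight of ten shifts lie from -2.5 kcal/mol to -0.5 kcal/mol, around a median of -1.6 kcal/mol; this step, itself counted, lies within that span. Turning to a further step of this class, the class's rule gives that step's barrier in the conductor-like model of acetonitrile as the one in the gas phase less 1.6 kcal/mol; the margin that goes with the estimate is 1.1 kcal/mol (so far does the span reach from its median); what the margin covers is the shift's spread among the counted steps, not a model's error; at 1.1 kcal/mol the margin is over half of the median's 1.6 kcal/mol: the rule says which way the barrier shifts rather than how far. Carried out on this step, the rule gives 29.4 kcal/mol less 1.6 kcal/mol, that is 27.8 kcal/mol, beside 27.4 kcal/mol computed in the conductor-like model of acetonitrile, so that 0.4 kcal/mol lies between the two, inside the margin; without the 1.6 kcal/mol of the rule the gap is 2.0 kcal/mol.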